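Which bonds change in `O=[C:6]([CH:1]=[N+:8]=[N-:5])[CH2:2]CC(F)F>>[N:5]#[N:8].O=[C:6]=[CH:1][CH2:2]CC(F)F`, and what do two kinds of calculation give for its barrier?

Start with the bonds: C2-C1 has to be made, and C2-C6 and C1-N8 have to be broken. The step drawn here, read from left to right, is a Wolff rearrangement. Now look at the reactant, a diazo ketone. C6 is the carbonyl carbon, double-bonded to oxygen and single-bonded to C1 and C2. C1 carries one hydrogen and is double-bonded to N8, which bears the formal plus charge. N8 is double-bonded in turn to the terminal N5, which bears the formal minus charge. C2 is a methylene carbon, and from it a chain runs through a second methylene to a carbon with one hydrogen and two fluorine atoms. Two products stand on the right: dinitrogen, where N8-N5 is a triple bond, and the ketene `O=[C:6]=[CH:1][CH2:2]CC(F)F`, where C6-C1 rises to a double bond and C1 now bears C2 beside its hydrogen.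

Geometries from B3LYP-D3(BJ)/def2-SVP; on them electronic energies in the gas phase, barriers from the reactant at its lowest located minimum. 45.3 kcal/mol at B3LYP-D3(BJ)/def2-SVP, 39.0 kcal/mol at B3LYP-D3(BJ)/def2-TZVP: this step's barrier moves by -6.3 kcal/mol between the two. That move has a median of -5.7 kcal/mol in its class (107 steps computed alike) and runs from -6.2 kcal/mol to -4.9 kcal/mol in eight of ten: this step lies under the lower end of that span. Take the barrier at B3LYP-D3(BJ)/def2-SVP of a next step computed alike and add the median of its class; the barrier at B3LYP-D3(BJ)/def2-TZVP should lie within 0.8 kcal/mol of that: in the class itself that held for eight of ten or more of the steps. Left as it stands, this step's 45.3 kcal/mol at B3LYP-D3(BJ)/def2-SVP lies 6.3 kcal/mol from its barrier at B3LYP-D3(BJ)/def2-TZVP; the class's median added gives a sum of 39.6 kcal/mol, 0.6 kcal/mol away: within the allowance; the allowance is the longer of the span's two sides from the median, so a step beyond the end nearer the median can still lie within the allowance. This step is itself among the 107 steps counted.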